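`CS[C:7](=[S:2])[O:8][c:5]1ccccc1-c1ccc(Br)cc1>>CS[C:7]([S:2][c:5]1ccccc1-c1ccc(Br)cc1)=[O:8]`

`CS[C:7](=[S:2])[O:8][c:5]1ccccc1-c1ccco1>>CS[C:7]([S:2][c:5]1ccccc1-c1ccco1)=[O:8]`

The two reactions shown share their class: either one, taken from left to right as drawn, is a 1,3 shift of an aryl group from oxygen to sulfur in O-aryl thiono compounds.

Both the 4-bromophenyl member and the 2-furyl member share one core: a benzene ring with its carbon C5, and a carbon C7 that carries a methylsulfanyl group and the two heteroatoms O8 and S2. On the left-hand side of each reaction, O8 links C5 to C7, and S2 is a terminal thione sulfur, drawn with a double bond to C7. On the right-hand side, S2 links C5 to C7, and O8 is a terminal carbonyl oxygen, drawn with a double bond to C7. In both reactions C5-S2 forms and C5-O8 breaks, while C7-S2 drops to a single bond and O8-C7 rises to a double bond.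

The one group that differs is the ring attached to the benzene carbon next to C5. In the 4-bromophenyl member it is a six-membered carbon ring with a bromine atom on the carbon opposite its point of attachment. In the 2-furyl member it is a five-membered ring containing one oxygen atom, attached through the carbon next to that ring oxygen. On both sides of each reaction the group stands on that same benzene carbon, next to C5, and none of its own atoms belongs to a bond that forms or breaks.

Both reaction energies are defined alike: the difference between the reactant and the product, each at its lowest located minimum, with the left-hand side subtracted; reaction energies are ranked with their signs, the more negative being the lower, and not ranked at 1.0 kcal/mol or less apart; reactants and products keep their gas-phase structures, and the solvent model is applied to these in a single-point calculation; only the medium changes; the reaction energies stay electronic and at B3LYP-D3(BJ)/def2-SVP.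

In the gas phase, -12.8 kcal/mol is computed as the reaction energy of the 4-bromophenyl member, -11.2 kcal/mol as that of the 2-furyl member: a difference of 1.6 kcal/mol, and the 4-bromophenyl member lies lower.

For the reaction energy in a conductor-like polarizable continuum model of toluene the calculation returns -12.3 kcal/mol for the 4-bromophenyl member and -11.3 kcal/mol for the 2-furyl member; with a difference of 1.0 kcal/mol no lower member is named.

The difference, the 2-furyl member's reaction energy less the 4-bromophenyl member's, is what a formal exchange would cost or give: the 2-furyl member's reaction forwards together with the 4-bromophenyl member's backwards.

The 4-bromophenyl member's reaction energy shifts by +0.5 kcal/mol between the gas phase and the conductor-like model of toluene; the 2-furyl member's shifts by -0.1 kcal/mol; with its sign, the difference is +1.6 kcal/mol before and +1.0 kcal/mol after the change, 0.6 kcal/mol apart.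

The count for this class covers 160 pairs built from 145 reactions: by size, reaction energies shift by 0.3 kcal/mol in the median and differences change by 0.1 kcal/mol; eight in ten differences change by no more than 0.3 kcal/mol; a lower member can be named in the gas phase in 60 pairs: in the conductor-like model of toluene the same member is lower in 53, the other in none, and the call is too close in 7; the pairs counted for the class include this pair.

On a further pair from this class, the difference in the gas phase serves as the estimate in the conductor-like model of toluene, to within 0.3 kcal/mol eight times out of ten; of the 60 ranked pairs the ranking survives in 53; a difference changes by 0.1 kcal/mol in the median, a reaction energy on its own shifts by 0.3 kcal/mol: at least twice as much; agreement between the two settings is counted; the accuracy of the continuum model is a separate matter.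

For this pair the rule is off by 0.6 kcal/mol, a miss outside the 0.3 kcal/mol that covers eight pairs in ten; and a ranking is possible in the gas phase (the 4-bromophenyl member lower) but not in the conductor-like model of toluene.

How often such an estimate holds was counted on some computed cases of the class; for further cases it may hold less often.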